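How much of the new ring bond is in place at the saddle point, and what does reaching it cost? We put the step on the board: `c1ccc(/[CH:7]=[CH:11]/[CH:5]=[CH:1]\[CH:8]=[CH:4]/[CH:3]=[CH2:10])nc1>>c1ccc([C@@H:7]2[CH2:10]\[CH:3]=[CH:4]/[CH:8]=[CH:1]\[CH:5]=[CH:11]/2)nc1`. Let us read the two sides. The open chain runs through alternating double and single bonds from C7, which carries the pyridine ring, to the methylene end C10. On the right, C10-C7 closes and the product has an eight-membered ring. The drawn double bonds shift along the chain: C10-C3, C4-C8, C1-C5 and C11-C7 each drop to a single bond, while C3-C4, C8-C1 and C5-C11 each rise to a double bond. The step drawn here, read from left to right, is an 8 pi electrocyclic ring closure of an octatetraene. The overall barrier would be counted from the lowest conformer of the tetraene; the reactant end of the computed path is a coiled form of the chain that lies above that conformer, so a height counted from that end is smaller and is not the overall barrier of the reaction.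

C7 bears the pyridine ring and C10 bears only hydrogens, so the two ends of the chain differ. How long is C10-C7 at the saddle point? Does charge pass between the two ends as they meet? Does the chain already show the shift of its double bonds?

Bond orders are Wiberg bond orders in the IAO basis and charges are IAO charges, at B3LYP-D3(BJ)/def2-SVP. The optimised structure has C10-C7 at 2.27 Å at the transition state, and the ring closes with C10-C7 at 1.54 Å at the product end of the path. The new bond shows a C10-C7 bond order of 0.32 at the transition state, and C10-C7 has covered 29% of the way to its product bond order. This is an early transition state. The drawn double bond at the methylene end carries a C10-C3 bond order of 1.50 at the transition state, and the one at the pyridine end carries a C11-C7 bond order of 1.41. Inside the chain, the drawn single bonds stand at a C3-C4 bond order of 1.38, a C8-C1 bond order of 1.39 and a C5-C11 bond order of 1.41.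

Now the two ends. At the methylene end we find a charge of -0.25 e on C10 at the reactant end of the path, beside a charge of -0.24 e on C10 at the transition state. At the other end we find a charge of -0.12 e on C7 at the reactant end of the path, beside a charge of -0.11 e on C7 at the transition state.

What does the climb cost? The level is ωB97M-V/def2-TZVP//B3LYP-D3(BJ)/def2-SVP in the gas phase, the energies are given in electronic energy with zero-point energy and a barrier is counted from the minimum at the reactant end of the path, unless something else is named. The calculation gives a barrier that comes to 5.6 kcal/mol above the minimum at the reactant end of the path, in electronic energy with zero-point energy at ωB97M-V/def2-TZVP//B3LYP-D3(BJ)/def2-SVP in the gas phase. And where does the step end? The computed path closes with a reaction energy of -19.7 kcal/mol between the minima at the two ends of the path, in electronic energy with zero-point energy at ωB97M-V/def2-TZVP//B3LYP-D3(BJ)/def2-SVP in the gas phase.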